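What has to be known first is what sits on the reacting atoms. The step as drawn is `CC/[CH:4]=[N+:2](/C)[O-:6].O=C(C(F)(F)F)[CH:9]=[CH2:1]>>CC[C@@H:4]1[N:2](C)[O:6][C@H:9](C(=O)C(F)(F)F)[CH2:1]1`. C4 carries an ethyl group and one hydrogen and is doubly bonded to N2. N2 carries a methyl group and O6, with a formal positive charge on N2 and a formal negative charge on O6. C9 carries the trifluoroacetyl group and is doubly bonded to C1, a methylene end. The step drawn here, read from left to right, is a 1,3-dipolar cycloaddition of a nitrone to an alkene. C4-C1 and O6-C9 form, C4-N2 drops to a single bond, C1-C9 drops to a single bond, and the drawn product has a ring of five atoms.

The forecaster reasoned that the trifluoroacetyl group would strongly activate the alkene. It reasoned that the nitrone would be a fairly electron-rich dipole. The forecaster expected a small frontier orbital gap and therefore a low barrier. The forecaster argued that two pi bonds would become two sigma bonds. It expected a strongly exothermic step, slightly tempered by lost conjugation between the carbonyl group and the alkene.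

How high is the saddle point, and above what? Unless the sentence names something else, read every energy as electronic energy at ωB97M-V/def2-TZVP on geometries from B3LYP-D3(BJ)/def2-SVP in the gas phase and every barrier as measured from the separated molecules. The transition state computed for this step is the exo one. The calculation finds a barrier of 7.3 kcal/mol in electronic energy above the separated molecules at ωB97M-V/def2-TZVP//B3LYP-D3(BJ)/def2-SVP in the gas phase. The blind forecast of 10.5 kcal/mol for the barrier in electronic energy above the separated molecules at ωB97M-V/def2-TZVP//B3LYP-D3(BJ)/def2-SVP in the gas phase lies 3.2 kcal/mol over the calculated value.

What happens to that number once the molecules vibrate? Zero-point motion brings a barrier of 8.9 kcal/mol in electronic energy with zero-point energy above the separated molecules at ωB97M-V/def2-TZVP//B3LYP-D3(BJ)/def2-SVP in the gas phase. The enthalpy of activation is the difference in enthalpy between the transition state and the starting molecules, which adds thermal energy to the electronic and zero-point terms. Its value here is a barrier of 8.2 kcal/mol in enthalpy above the separated molecules at ωB97M-V/def2-TZVP//B3LYP-D3(BJ)/def2-SVP in the gas phase. And what does free energy say? The answer comes to a barrier of 22.1 kcal/mol in free energy (harmonic, 1 atm) above the separated molecules at ωB97M-V/def2-TZVP//B3LYP-D3(BJ)/def2-SVP in the gas phase. Does the treatment of the low modes matter? Their treatment gives a barrier of 22.9 kcal/mol in free energy (low modes after Grimme, 1 atm) above the separated molecules at ωB97M-V/def2-TZVP//B3LYP-D3(BJ)/def2-SVP in the gas phase. The standard state remains to be checked. The harmonic treatment then gives a barrier of 20.2 kcal/mol in free energy (harmonic, 1 M) above the separated molecules at ωB97M-V/def2-TZVP//B3LYP-D3(BJ)/def2-SVP in the gas phase. The treatment of the low modes then gives a barrier of 21.0 kcal/mol in free energy (low modes after Grimme, 1 M) above the separated molecules at ωB97M-V/def2-TZVP//B3LYP-D3(BJ)/def2-SVP in the gas phase.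

Must the count begin at the separated molecules? The two partners can also meet in a complex, and that minimum at the reactant end of the path is a starting point of its own. From that minimum the saddle point lies at a barrier of 14.8 kcal/mol in electronic energy above the complex of the two partners at ωB97M-V/def2-TZVP//B3LYP-D3(BJ)/def2-SVP in the gas phase. The same zero gives a barrier of 16.5 kcal/mol in free energy (low modes after Grimme, 1 M) above the complex of the two partners at ωB97M-V/def2-TZVP//B3LYP-D3(BJ)/def2-SVP in the gas phase. How far apart do the two zeros lie? Counted from the complex of the two partners the barrier in electronic energy at B3LYP-D3(BJ)/def2-SVP in the gas phase is 10.5 kcal/mol higher than counted from the separated molecules. One caution: in a basis of this size each partner borrows the other's basis functions once the two are close, which lowers the complex and the transition state by a few kcal/mol against the separated molecules (basis-set superposition).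

Where does the step lead? The geometry method gives a reaction energy of -16.5 kcal/mol in electronic energy between the minima at the two ends of the path at B3LYP-D3(BJ)/def2-SVP in the gas phase. The path closes with a reaction energy of -22.5 kcal/mol in electronic energy between the minima at the two ends of the path at ωB97M-V/def2-TZVP//B3LYP-D3(BJ)/def2-SVP in the gas phase. The two sides show a reaction energy of -30.0 kcal/mol in electronic energy between the separate, relaxed molecules of the two sides at ωB97M-V/def2-TZVP//B3LYP-D3(BJ)/def2-SVP in the gas phase. The blind forecast of -31.0 kcal/mol for the reaction energy in electronic energy between the separate, relaxed molecules of the two sides at ωB97M-V/def2-TZVP//B3LYP-D3(BJ)/def2-SVP in the gas phase lies 1.0 kcal/mol under the calculated value and counts as a hit.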